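`CC(C)([C:8](C)=[O:4])[CH2:9][OH:7]`

Groups at the reacting atoms: C8 is a ketone carbon carrying a methyl group and O4, C9 is a methylene carbon carrying a hydroxyl group, and a quaternary carbon with two methyl groups of its own links the two: `CC(C)([C:8](C)=[O:4])[CH2:9][OH:7]>>CC(C)([CH:8](C)[OH:4])[CH:9]=[O:7]`. A class here gathers steps in which the same bonds change; in this step a carbon-hydrogen bond forms, a hydrogen-oxygen bond forms, a carbon-hydrogen bond breaks, a hydrogen-oxygen bond breaks, a carbon-oxygen single bond becomes a double bond and a carbon-oxygen double bond becomes a single bond; its fellow members are steps that start from one molecule, from two public data sets, recomputed here. For the class it counts which bonds change and which of them share an atom, nothing else in the molecule; no member has more than 10 non-hydrogen atoms.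

The reactant is a hydroxy ketone, with its carbonyl group at C8 and its primary alcohol at C9. O7 carries H7, and C9 carries H9 plus a second hydrogen. As drawn, C8 has no hydrogen on it. Two hydrogens change partners in this step. H9 goes from carbon to carbon: C9-H9 breaks and C8-H9 forms. H7 goes from oxygen to oxygen: O7-H7 breaks and O4-H7 forms. The two carbon-oxygen bonds swap order: C9-O7 rises to a double bond and C8-O4 drops to a single bond. At the saddle point the reacting atoms C8, O4, H7, O7, C9 and H9 form a ring of six atoms. The product is a hydroxy aldehyde: C9 is now an aldehyde carbon bearing one hydrogen, and C8 is a secondary alcohol carbon bearing the former H9 and a hydroxyl group.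

The two barriers told here count from the minimum at the reactant end of the path; in this class one molecule passes through the saddle point; all at B3LYP-D3(BJ)/def2-SVP in the gas phase, the geometries and harmonic frequencies too. At absolute zero the vibrations still hold energy, the zero-point energy; its change up to the saddle point corrects the electronic barrier. With zero-point energy the barrier of this step reads 48.6 kcal/mol, in electronic energy 53.4 kcal/mol: they differ by the correction, -4.8 kcal/mol. In the 76 steps counted for this class the median correction is -4.2 kcal/mol, four in five from -5.1 kcal/mol to -3.3 kcal/mol; this step's correction lies inside that range. To estimate a further step of this class, take 4.2 kcal/mol off its electronic barrier and expect to be within 0.9 kcal/mol, as for at least four in five counted steps. Tried on this step: 53.4 kcal/mol with 4.2 kcal/mol taken off comes to 49.2 kcal/mol; the calculation gives 48.6 kcal/mol: 0.6 kcal/mol off, inside the margin.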